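How high is the barrier of this step, and how much does the number differ from one level of theory to another?

Let us start with the drawing, taking it slowly. The step as drawn is `C[CH2:2][CH2:5][OH:7].[H]/[N:1]=[CH:6]\N>>[O:7]=[CH2:5].C[CH2:2][CH:6](N)[NH2:1]`. In the first molecule, C5 carries the hydroxyl oxygen O7, with H7 on that oxygen, and its neighbour C2 carries a methyl group. In the second molecule, C6 carries an amino group and one hydrogen, and it is doubly bonded to N1, which has a hydrogen of its own.

Now read across the arrow. C2-C6 forms and H7-N1 forms, while C5-C2 breaks and O7-H7 breaks. C5-O7 rises to a double bond, and C6-N1 drops to a single bond. The ethyl group made of C2 and its methyl group passes from C5 to C6, and H7 passes from O7 to N1. At the saddle point the reacting atoms form a ring of six atoms.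

The saddle point and the minima on both sides were optimised at B3LYP-D3(BJ)/def2-SVP, and every other level is a single point on those geometries. Two questions are open. How high is the saddle point at the level of the geometries? What number does each other level give for it?

One convention comes first: barriers are counted from the separated molecules; unless something else is named they are given in electronic energy, in the gas phase, at B3LYP-D3(BJ)/def2-SVP. For this step the calculation finds a 53.7 kcal/mol barrier in electronic energy above the separated molecules at B3LYP-D3(BJ)/def2-SVP in the gas phase. Next comes the level with the same basis set and the dispersion term left out. That single point gives a 60.9 kcal/mol barrier in electronic energy above the separated molecules at B3LYP/def2-SVP//B3LYP-D3(BJ)/def2-SVP in the gas phase. Two levels remain, each with another functional, and both with the same triple-zeta basis set. The first of them comes to a 64.9 kcal/mol barrier in electronic energy above the separated molecules at M06-2X/def2-TZVP//B3LYP-D3(BJ)/def2-SVP in the gas phase. The second comes to a 65.0 kcal/mol barrier in electronic energy above the separated molecules at ωB97M-V/def2-TZVP//B3LYP-D3(BJ)/def2-SVP in the gas phase.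

And what of the reaction itself, one side of the arrow against the other? The first figure is a reaction energy of 7.3 kcal/mol in electronic energy between the separate, relaxed molecules of the two sides at B3LYP-D3(BJ)/def2-SVP in the gas phase, and beside it stands a reaction energy of 8.5 kcal/mol in electronic energy between the separate, relaxed molecules of the two sides at B3LYP/def2-SVP//B3LYP-D3(BJ)/def2-SVP in the gas phase. The remaining two are a reaction energy of 8.3 kcal/mol in electronic energy between the separate, relaxed molecules of the two sides at M06-2X/def2-TZVP//B3LYP-D3(BJ)/def2-SVP in the gas phase and a reaction energy of 6.9 kcal/mol in electronic energy between the separate, relaxed molecules of the two sides at ωB97M-V/def2-TZVP//B3LYP-D3(BJ)/def2-SVP in the gas phase.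

Now the differences in the barrier, in the same order of levels. Begin with the dispersion term: at B3LYP-D3(BJ)/def2-SVP, in electronic energy, the D3(BJ) dispersion term lowers the barrier, counted from the separated molecules, by 7.2 kcal/mol. Then, for the next level, in electronic energy in the gas phase, the change from B3LYP-D3(BJ)/def2-SVP to M06-2X/def2-TZVP//B3LYP-D3(BJ)/def2-SVP raises the barrier, counted from the separated molecules, by 11.1 kcal/mol. And for the last one, in electronic energy in the gas phase, the change from B3LYP-D3(BJ)/def2-SVP to ωB97M-V/def2-TZVP//B3LYP-D3(BJ)/def2-SVP raises the barrier, counted from the separated molecules, by 11.2 kcal/mol.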